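`[H]/[N:9]=[CH:2]/C.O[C:3]1([CH3:5])C[CH2:4]1`

The ring partner carries two groups on one carbon: C3 bears a hydroxy group and the methyl carbon C5, and H5 is one of the hydrogens of that methyl group. Next to C3 in the three-membered ring stands the methylene carbon C4. The other partner is an imine: C2 carries a methyl group and one hydrogen, and N9, doubly bonded to C2, carries one hydrogen. The reaction as drawn joins the two: `[H]/[N:9]=[CH:2]/C.O[C:3]1([CH3:5])C[CH2:4]1>>C[CH:2]([NH2:9])[CH2:4]C[C:3](O)=[CH2:5]`.

The labels say what must happen. C4-C2 forms and H5-N9 forms; C3-C4 breaks and C5-H5 breaks. C3-C5 rises to a double bond and C2-N9 drops to a single bond, so the three-membered ring opens into a chain bearing an enol unit and an amino group. At the transition state the reacting atoms form a ring of six atoms: C2, C4, C3, C5, H5 and N9.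

The forecaster reasoned that the ring bond C3-C4 would stand in for a carbon-carbon pi bond, with the imine as the partner that would take up H5. The forecaster argued that the hydroxy group on C3 should lower the barrier by donating into the breaking ring bond and by stabilising the developing enol. It reasoned that the opening of the ring should also release energy. The forecaster thought that a hydrogen transfer through six atoms should remain demanding with a carbon-carbon sigma bond as the donor, and that the imine would be an unremarkable partner. The barrier was thought to come from the balance of these influences.

For the sequence, the forecaster reasoned that the electrophilic imine carbon C2 would pull on the ring bond, so that C4-C2 would lead and C3-C4 would trail it. The forecaster assumed that cleavage of C3-C4 would be completed only once positive character had built up at C3 and the hydroxy oxygen could relieve it. The path should run in two stages through its one transition state, a reorganisation of the carbon-carbon bonds followed by a proton shift. The forecaster concluded that this transition state would be central.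

Now the path itself. The level is B3LYP-D3(BJ)/def2-SVP in the gas phase and the energies are given in electronic energy, unless something else is named; a barrier is counted from the complex of the two partners. Throughout, the bond orders are of Wiberg's kind, in the IAO basis.

Four distances carry the account on the way up: the two bonds being made, C4-C2 and H5-N9, and the two being lost, C3-C4 and C5-H5. At 24% of the stretch of the path in which the bonds change the electronic energy at B3LYP-D3(BJ)/def2-SVP in the gas phase is 38.1 kcal/mol above the complex of the two partners, with C4-C2 at 2.45 Å (bond order 0.09), H5-N9 at 1.83 Å (0.08), C3-C4 at 1.90 Å (0.72), C5-H5 at 1.11 Å (0.86).

The next place to look is the top of the climb. Where does the transition state lie? The transition state comes at 56% of the stretch of the path in which the bonds change. The blind forecast that the transition state would be central holds: judged by how far the bond changes have come, the transition state is central.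

The height of that point comes out as a 54.5 kcal/mol barrier in electronic energy above the complex of the two partners at B3LYP-D3(BJ)/def2-SVP in the gas phase. Beside it stands a 62.6 kcal/mol barrier in electronic energy above the complex of the two partners at ωB97M-V/def2-TZVP//B3LYP-D3(BJ)/def2-SVP in the gas phase. On the height of the saddle point, the blind forecast of 37.0 kcal/mol for the barrier in electronic energy above the complex of the two partners at B3LYP-D3(BJ)/def2-SVP in the gas phase lies 17.5 kcal/mol under the calculated value.

How does the ring bond stand at that point, set against the three others? C3-C4 is further along than C4-C2 at the transition state, C3-C4 is further along than H5-N9 at the transition state, and at the transition state, C3-C4 is further along than C5-H5.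

Do the bonds change together or one after the other? Two bonds of the ring of six atoms can be placed on the path. C4-C2 reaches half of its change at 58% of the stretch of the path in which the bonds change, and C3-C4 reaches half of its change at 46% of that stretch. Turning to the sequence of this pair: the blind forecast that C4-C2 would change before C3-C4 along the path stays open: the calculation does not settle it. As for the shape of the path, the forecast that the path would run in two stages does not hold: the path runs in one stage.

Then the eye goes to the product side of the transition state, to H5 and to C4. At 75% of the stretch of the path in which the bonds change the electronic energy at B3LYP-D3(BJ)/def2-SVP in the gas phase is 34.4 kcal/mol above the complex of the two partners, with C4-C2 at 2.11 Å (bond order 0.75), H5-N9 at 1.03 Å (0.81), C3-C4 at 2.23 Å (0.08), C5-H5 at 1.77 Å (0.09). The point at 75% of that stretch is not the path's end: its energy stands 58.2 kcal/mol above the minimum at the product end of the path. The step has a reaction energy of -23.8 kcal/mol in electronic energy between the minima at the two ends of the path at B3LYP-D3(BJ)/def2-SVP in the gas phase.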